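The bonds at stake appear in `CC(=O)O[C@@H]1OC(=O)[C@](Br)([C:6](C)=[O:1])[C@@H]1C.[RuH:5]<-1<-2<-3<-4<-56(<-[c]7(C)[cH]5[cH]1[c]2([cH]4[cH]37)C(C)C)<-[NH2:4]CC[N]6S(C)(=O)=O>>CC(=O)O[C@@H]1OC(=O)[C@](Br)([C@H:6](C)[OH:1])[C@@H]1C.[Ru:5]<-1<-2<-3<-4<-56(<-[c]7(C)[cH]5[cH]4[c]3(C(C)C)[cH]1[cH]27)[NH:4]CC[N]6S(=O)(=O)C`. As drawn, C6-H5 and O1-H4 form, and Ru5-H5 and N4-H4 break. As drawn, the step is a transfer of two hydrogens, one from ruthenium and one from nitrogen, to a carbonyl group. The hydrogen H5 sits on Ru5 as a hydride, and the hydrogen H4 sits on N4, which is itself bonded to Ru5. A neural network potential named OrbMol v2 provided the energies and geometries. An arrow in the drawing marks a ligand atom that lends electrons to the metal, and neighbouring carbons with arrows are held side-on as one unit. The ligands of Ru5 at the start include cymene and a mesylated ethylenediamine. N4 is the free amine end of that diamine, and the sulfonyl group lies on the second nitrogen. The acceptor is a methyl ketone, C6-O1, attached to the lactone ring at the carbon that also bears bromine; that carbon stands next to the lactone carbonyl, and an acetoxy group sits on the ring further along. The two molecules make up one complex at the start and at the end. In the product, C6 is an alcohol carbon with a methyl group, and N4 keeps its bond to Ru5 without H4.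

The forecaster was given the structures, the type of step, the method and a remark on the start, but no number. The forecaster reasoned that the hydride on Ru5 and the proton on N4 would travel through a cyclic path, with O1 accepting a hydrogen bond from H4 while C6 took H5. It judged that the sulfonyl group drew electron density from the metal, which made the hydride somewhat less eager but the proton on N4 more acidic, a help to O1 as charge built there. It regarded the cymene ring as a steady spectator, one that might add weak contacts with the oxygen atoms of the substrate. It reasoned that the bromine and the lactone carbonyl withdrew electrons from the ketone strongly enough to outweigh the crowding at the quaternary carbon, though that crowding would still cost something. With the energy counted from a hydrogen-bonded minimum and no charge separation to pay for, it expected a small barrier. It further expected an early saddle point, with hydride transfer leading, the new carbon-hydrogen bond still long, the metal-hydrogen bond only a little stretched, and the transfer of H4 lagging slightly behind.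

OrbMol v2 was fitted to ωB97M-V/def2-TZVPD; a small network taught at that level on similar steps corrected its electronic energies. Zero-point energy is not part of the electronic energies, while a hydrogen moves in this step. Gas-phase electronic energy is meant, counted from the starting form. The calculation places a saddle point 16.5 kcal/mol above the start. Just one starting arrangement and conformer of the partners was followed. The guess for the barrier, 6.0 kcal/mol, lay 10.5 kcal/mol too low. The end minus the start comes to 0.3 kcal/mol, and the two count as level.

The geometry of that saddle point begins with the hydride. C6-H5 reads 1.23 Å at the transition state. The guess for C6-H5 at the saddle, 1.72 Å, proved 0.49 Å too long. Ru5-H5 measures 1.98 Å in the transition structure. The guess of 1.70 Å for Ru5-H5 at the saddle proved 0.28 Å too short. The second hydrogen sits between N4 and O1: at the saddle point N4-H4 is 1.11 Å, and at the transition state O1-H4 measures 1.45 Å. O1-C6 measures 1.32 Å in the transition state, and at the transition state Ru5-N4 reads 2.11 Å. The angle N4-H4-O1 measures 164° at the saddle, and the angle Ru5-H5-C6 is 139° at the transition state. At the saddle point the hydride lies nearer to carbon than to the metal but still bridges both, and the proton is on the move. No bond lengths are given for the start and the end, as too few were checked. A stop on the way, at an ion pair in which only the hydride has moved, is not ruled out by this method, and it would mean a second saddle point.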